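`CS(=O)(=O)[N:6]=[N+:5]=[N-:3].CC(C)[C:9]#[C:1]C`

What does exchanging the methylsulfonyl group on N6 for a 4-fluorophenyl group do to the step that joins the azide to the alkyne?

N6-C9 and N3-C1 are the two bonds to make in `CS(=O)(=O)[N:6]=[N+:5]=[N-:3].CC(C)[C:9]#[C:1]C>>CC(C)[c:9]1[n:6](S(C)(=O)=O)[n:5][n:3][c:1]1C`, and the same two are made in `Fc1ccc([N:6]=[N+:5]=[N-:3])cc1.CC(C)[C:9]#[C:1]C>>CC(C)[c:9]1[n:6](-c2ccc(F)cc2)[n:5][n:3][c:1]1C`. No bond has to break outright. The drawn product `C[c:1]1[n:3][n:5][n:6](S(C)(=O)=O)[c:9]1C(C)C` holds a ring of five atoms. In the alkyne `C[C:1]#[C:9]C(C)C`, common to both members, C9 bears the isopropyl group and C1 the methyl group. The varied group stands on N6, itself an atom that gains a bond, and N3 lies at the other end of the nitrogen chain, two bonds away.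

How high is the barrier with each group? Does the change show at N6-C9, at N3-C1, or at both? Which reacting atoms carry a different charge?

Unless something else is named, barriers are counted from the separated molecules and given in electronic energy, in the gas phase, at ωB97M-V/def2-TZVP//B3LYP-D3(BJ)/def2-SVP. In the calculation, going from the methylsulfonyl member to the 4-fluorophenyl member raises the barrier in electronic energy above the separated molecules at ωB97M-V/def2-TZVP//B3LYP-D3(BJ)/def2-SVP in the gas phase by 1.8 kcal/mol, from 18.6 kcal/mol to 20.4 kcal/mol.

By bond order is meant the Wiberg bond order in the IAO basis, by charge the IAO charge, at B3LYP-D3(BJ)/def2-SVP. Now the transition state of each member, beginning at the changed atom, with N6-C9. The two members are about the same in the N6-C9 distance and the charge on C1, all at the transition state. The next bond to ask about is N3-C1, at the other end of the nitrogen chain. N3-C1 at the transition state of the 4-fluorophenyl member, 2.08 Å, is shorter than that bond at the transition state of the methylsulfonyl member, 2.12 Å. Inside each member, N3-C1 at the transition state of the methylsulfonyl member, 2.12 Å, is shorter than N6-C9, 2.31 Å, and N3-C1 at the transition state of the 4-fluorophenyl member, 2.08 Å, is shorter than N6-C9, 2.31 Å. As for the place on the path, the transition state is early in both members.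

The charges come next, at N6, where the group sits. The charge on N6 at the transition state of the 4-fluorophenyl member, -0.21 e, is more positive than that at the transition state of the methylsulfonyl member, -0.49 e. At the other end of the chain, the charge on N3 at the transition state of the 4-fluorophenyl member, -0.15 e, is more negative than that at the transition state of the methylsulfonyl member, -0.12 e. On the alkyne carbon C9, the charge on C9 at the transition state of the methylsulfonyl member, 0.01 e, is more positive than that at the transition state of the 4-fluorophenyl member, -0.02 e.

Where does the step end? For the finished ring, the reaction energy in electronic energy between the separate, relaxed molecules of the two sides at ωB97M-V/def2-TZVP//B3LYP-D3(BJ)/def2-SVP in the gas phase for the methylsulfonyl member, -63.9 kcal/mol, is higher than that for the 4-fluorophenyl member, -69.7 kcal/mol. For the barrier once more, the barrier in electronic energy above the separated molecules at B3LYP-D3(BJ)/def2-SVP in the gas phase for the methylsulfonyl member, 11.9 kcal/mol, is lower than that for the 4-fluorophenyl member, 14.5 kcal/mol.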